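In `N#C[C:9]1=[C:4](C#N)[C@@:2]2(C3OCCO3)[CH:1]=[CH:6][C@@H:5]1[CH2:10][CH2:3]2>>N#C[c:9]1[c:4](C#N)[c:2](C2OCCO2)[cH:1][cH:6][cH:5]1.[CH2:10]=[CH2:3]`, the two bonds that have to be broken are C2-C3 and C5-C10; no bond forms between atoms that were unbonded, and the remaining changes are changes of bond order among carbons already joined. The step drawn here, read from left to right, is a retro-Diels-Alder loss of an alkene from a bicyclooctadiene to an arene. The reactant has a bicyclic carbon skeleton with two bridgehead carbons, C2 and C5, joined by three bridges. One bridge consists of C4 and C9, linked by a double bond, each bearing a cyano group. The second consists of C1 and C6, also linked by a double bond, each bearing one hydrogen. The third is saturated: the methylene carbons C3 and C10 are linked by a single bond, with C3 attached to C2 and C10 attached to C5. Bridgehead C5 carries a hydrogen. Bridgehead C2 carries no hydrogen; its fourth bond goes to a dioxolane ring, through the ring carbon that stands between the two oxygens. The cyano groups and the dioxolane ring keep all their bonds. The six-membered ring C1, C2, C4, C9, C5, C6 holds both double bonds, and the saturated bridge lies outside it. Breaking C2-C3 and C5-C10 releases that bridge as ethene, in which C10-C3 rises to a double bond. The six-membered ring becomes the arene: C2-C4, C2-C1, C9-C5 and C5-C6 gain double-bond character, while C4-C9 and C6-C1, drawn double in the reactant, become ring bonds of the same kind. Its substituents are the two cyano groups on the neighbouring carbons C4 and C9 and the dioxolane ring on C2. On geometries from B3LYP-D3(BJ)/def2-SVP throughout: electronic energies in the gas phase, with barriers from the reactant at its lowest located minimum. This step's barrier reads 32.2 kcal/mol at B3LYP/def2-SVP and 31.2 kcal/mol at B3LYP-D3(BJ)/def2-SVP, a move by -1.0 kcal/mol. That move has a median of -1.0 kcal/mol in its class (78 steps computed alike) and runs from -1.5 kcal/mol to -0.8 kcal/mol in eight of ten: this step lies inside that span. The barrier at B3LYP/def2-SVP with the class's median added came within 0.5 kcal/mol of the barrier at B3LYP-D3(BJ)/def2-SVP in eight of ten or more of these steps: allow for as much on a next step of the class. For this step the sum is 31.2 kcal/mol and the barrier at B3LYP-D3(BJ)/def2-SVP 31.2 kcal/mol: 0.0 kcal/mol apart, within the allowance.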